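Student: Which bonds have to be made and broken in `COC(=O)[C:9](C)=[N+:7]=[N-:4].C[C:3]#[C:2]Br>>COC(=O)[C@@:9]1(C)[N:7]=[N:4][C:3](C)=[C:2]1Br`?

Tutor: Two bonds have to be made, C9-C2 and N4-C3. As drawn, from left to right, this step is a 1,3-dipolar cycloaddition of a diazo compound to an alkyne. Nothing has to break completely: C9-N7 drops to a single bond, and C2-C3 drops to a double bond. On the left stands a diazo compound. Its carbon C9 carries a methyl group and a methyl ester group and is joined to N7, which bears the formal positive charge, while N4 at the end of the chain bears the formal negative charge. The other molecule on the left is an alkyne with a methyl group on C3 and a bromine atom on C2. On the right stands one neutral molecule, a ring of five atoms in the order C9, N7, N4, C3, C2. The new C9-C2 bond joins the ester-bearing carbon to the bromine-bearing carbon, and the new N4-C3 bond joins the end nitrogen to the methyl-bearing carbon. The ring holds one double bond between N7 and N4 and another between C3 and C2. C9 has four different neighbours in the product: the methyl group, the ester carbon, N7 and C2, and the product is drawn as one of its two mirror forms. A reaction energy is the difference between the separate, relaxed molecules of the two sides; the comparison is of electronic energies in the gas phase; the geometries come from B3LYP-D3(BJ)/def2-SVP and stay the same at both levels. This step's reaction energy is -41.8 kcal/mol at B3LYP/def2-SVP and -51.2 kcal/mol at B3LYP-D3(BJ)/def2-SVP; the shift is -9.4 kcal/mol. For this class (479 counted steps), the median shift is -7.3 kcal/mol and eight of ten fall between -9.5 kcal/mol and -5.5 kcal/mol; this step is among those counted and lies inside that span. On a further step of the class, take 7.3 kcal/mol off the value at B3LYP/def2-SVP, and the result estimates its reaction energy at B3LYP-D3(BJ)/def2-SVP; the margin is 2.2 kcal/mol (how far the span above reaches from its median); it is the shift's spread that the margin measures: how near either level comes to the true value is another matter. For this step the rule yields -41.8 kcal/mol less 7.3 kcal/mol, that is -49.1 kcal/mol; the calculation at B3LYP-D3(BJ)/def2-SVP has -51.2 kcal/mol; the difference, 2.1 kcal/mol, is inside the margin.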